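Student: For `CC[C@@H:8](CC(=O)OC)[C:4](=O)[CH:6]=[N+:7]=[N-:5]>>CC[C@@H:8](CC(=O)OC)[CH:6]=[C:4]=O.[N:7]#[N:5]`, how far along its path does the saddle point lie, and does this step go with the others of its class?

Tutor: Begin with the bonds that have to be made and broken: C8-C6 forms, while C8-C4 and C6-N7 break.

The step drawn here, read from left to right, is a Wolff rearrangement.

Now let us go through the structures slowly, atom by atom, and give each of those three bonds its place. The reactant is a diazo ketone, an open chain with no ring in it. Its reacting atoms stand in a row: C8, C4, C6, N7, N5. C4 is the ketone carbon. It carries the carbonyl oxygen, and its two other neighbours are C8 and C6. C6 carries one hydrogen and is drawn with a double bond to N7. N7 bears a formal plus charge, N5 bears a formal minus charge, and the two are drawn joined by a double bond.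

C8 is a stereocentre next to the ketone carbon. It carries a hydrogen, an ethyl group and a methylene group, and that methylene carries a methyl ester group. The carbonyl carbon of the ester stands two bonds from C8.

Across the arrow there are two molecules. One is dinitrogen, made of N7 and N5 and free of the carbon chain. The other is a ketene, in which C6 is double-bonded to C4 and C4 is double-bonded to the oxygen. C8 is bonded to C4 in the reactant and to C6 in the ketene. C6 keeps its hydrogen and has C8 as its neighbour where N7 stood. C4 ends with two neighbours, the oxygen and C6.

Two bonds change their order as well. C4-C6 rises to a double bond, and N7-N5 rises to a triple bond. Neither product bears a formal charge.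

The hydrogen, the ethyl group and the methylene with its ester stay on C8 throughout, and none of their bonds stands among those that change. That is the whole change the path has to carry, from the reactant end to the product end.

At B3LYP-D3(BJ)/def2-SVP in the gas phase: electronic energies, counted from the minimum at the reactant end of the path; a bond's progress is the share made of its change in Wiberg bond order between the path's two ends.

The step has a barrier of 41.9 kcal/mol and a reaction energy of -22.1 kcal/mol.

At the saddle point C8-C6 measures 2.24 Å (bond order 0.16), C8-C4 measures 1.61 Å (bond order 0.78) and C6-N7 measures 2.18 Å (bond order 0.22).

On the mean the three forming and breaking bonds have come 39% of their way at the saddle point; the 90 steps of its class computed alike show a median of 40%, eight of ten between 39% and 41%: this step lies at the lower edge of that span.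

Halved at the median of their reaction energies, -23.2 kcal/mol, these steps show a median of 40% at the saddle points of the more downhill half and of 40% in the other half: in this class the two halves do not part clearly; this step is of the less downhill half.

Beside two other classes computed alike, from the most downhill on, each with its median reaction energy and the median of how far the bonds have come at its saddle points: 222 steps of the kind a diimide reduction of an alkene: -71.4 kcal/mol, 21%; this step's own class, 90 steps: -23.2 kcal/mol, 40%; 45 steps of the kind a loss of dihydrogen from a cyclohexa-1,4-diene to an arene: -3.4 kcal/mol, 47%. On the same geometries the more reliable ωB97M-V/def2-TZVP gives this step a barrier of 32.3 kcal/mol and a reaction energy of -32.6 kcal/mol. At ωB97M-V/def2-TZVP the median reaction energy for this step's class would be about -33 kcal/mol in place of -23.2 kcal/mol.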